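Which bonds have to be made and broken in this reaction, `COC[C:1](=[C:9]=[O:7])[C:10](C)=[O:2].C[C:4]#[CH:5]>>COC[c:1]1[c:9](=[O:7])[cH:5][c:4](C)[o:2][c:10]1C`?

As drawn, from left to right, this step is a [4+2] cycloaddition of an alpha-oxoketene with an alkyne to a 4H-pyran-4-one.

Start with the bonds to be made: two bonds form, O2-C4 and C9-C5. No bond breaks outright, and the other changes are changes of order. C10-C1 rises to a double bond. O2-C10 drops to a single bond, and so does C1-C9. C4-C5 drops from a triple to a double bond.

Now look at where these atoms sit. The ketene `COC[C:1](=[C:9]=[O:7])[C:10](C)=[O:2]` holds four of the reacting atoms in a row: O2, C10, C1 and C9. O2 is the carbonyl oxygen of an acetyl group, and C10 is the carbonyl carbon of that group, so C10 bears a methyl group besides O2 and C1. C1 bears a methoxymethyl group. C9 is the ketene carbon, doubly bonded to C1 on one side and to O7 on the other, and it carries nothing else.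

The alkyne `[CH:5]#[C:4]C` brings the remaining two reacting atoms, joined by a triple bond: C4 bears a methyl group and C5 bears a hydrogen. The pairing as drawn is specific. O2 takes the methyl-bearing carbon C4 as its new partner, and the ketene carbon C9 takes C5, the carbon with the hydrogen.

Every atom of both molecules is still present in `COC[c:1]1[c:10](C)[o:2][c:4](C)[cH:5][c:9]1=[O:7]`, and nothing is lost. What is new there is a six-membered ring: O2 is now a ring oxygen between C10 and C4, and C9, with O7 on it, is a ring carbonyl carbon between C1 and C5.

Both barriers count from the separated molecules, at B3LYP-D3(BJ)/def2-SVP in the gas phase, with geometries and harmonic frequencies of that level; in this class two molecules meet at the saddle point.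

Vibrations keep half a quantum each even at absolute zero: the zero-point energy; its change on the way to the saddle point goes into the barrier.

This reaction's barrier: 13.4 kcal/mol in electronic energy, 14.4 kcal/mol with zero-point energy; the correction is +1.0 kcal/mol.

In the 239 reactions counted for this class the median correction is +1.0 kcal/mol, four in five from +0.7 kcal/mol to +1.3 kcal/mol.

A margin of 0.3 kcal/mol around the electronic barrier plus 1.0 kcal/mol took in at least four in five of these reactions: keep it for a further reaction.

13.4 kcal/mol plus 1.0 kcal/mol makes 14.4 kcal/mol; computed: 14.4 kcal/mol; the gap, 0.0 kcal/mol, lies inside the margin.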